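`C[C:3](N)=[O:4].O=[C:2](O)[CH3:5]`

At C3 of acetamide sit a methyl group, an amino group and the carbonyl oxygen O4; at C2 of acetic acid sit the methyl carbon C5, a hydroxyl group and a carbonyl oxygen of its own, as the reaction drawn here has it: `C[C:3](N)=[O:4].O=[C:2](O)[CH3:5]>>C[C:3](N)([O:4][C:2](=O)O)[CH3:5]`. What changes in this step is this: a carbon-carbon bond forms, a carbon-oxygen bond forms, a carbon-carbon bond breaks and a carbon-oxygen double bond becomes a single bond; the class of this step holds steps that start from two molecules, taken from a public data set and computed anew, that share one pattern of such changes with it. Of a structure only the changing bonds, and which of them have an atom in common, decide on membership; 10 non-hydrogen atoms is the largest member's size. Two of the four reacting atoms, C3 and O4, come from acetamide, and the other two, C2 and C5, come from acetic acid. The methyl carbon C5 changes partners: C5-C2 breaks and C3-C5 forms. The oxygen O4 becomes the link between the two fragments: the new bond C2-O4 forms on one side of it, and C3-O4 drops to a single bond on the other. At the saddle point C3, C5, C2 and O4 make up a ring of four atoms, and each of these atoms belongs to two of the changing bonds. The product is one molecule, a monoester of carbonic acid: C3 now bears two methyl groups, the amino group and O4, and C2 now bears three oxygens, O4 among them.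

Geometries from B3LYP-D3(BJ)/def2-SVP; on them electronic energies in the gas phase, barriers from the separated molecules. This step's barrier reads 77.6 kcal/mol at B3LYP-D3(BJ)/def2-SVP and 80.7 kcal/mol at ωB97M-V/def2-TZVP, a move by +3.1 kcal/mol. For that change the class's median is +3.8 kcal/mol over 73 steps computed alike; eight of ten lie between +2.1 kcal/mol and +5.8 kcal/mol; this step lies inside that span. For a next step of this class computed alike: add the class's median to the barrier at B3LYP-D3(BJ)/def2-SVP and allow for 2.0 kcal/mol: in eight of ten or more of these steps the sum lay that near the barrier at ωB97M-V/def2-TZVP. With nothing added this step's barriers at B3LYP-D3(BJ)/def2-SVP and at ωB97M-V/def2-TZVP lie 3.1 kcal/mol apart; with the median added the sum reads 81.4 kcal/mol and misses by 0.7 kcal/mol: within the allowance. This step is one of the 73 steps counted.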